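A: The step as drawn: `N#Cc1ccc(cc1)NC(N(C[CH:4]=[CH2:7])c1[c:3]c([C@H](C(F)(F)F)CC(=O)O)ccc1N1C[C@@H](C)C[C@@H](C1)C)=O>>FC(F)(F)[C@@H](c1ccc(N2C[C@H](C[C@@H](C2)C)C)c2[c:3]1[CH2:7][CH:4]CN2C(Nc1ccc(cc1)C#N)=O)CC(=O)O`. C3 is the aryl radical carbon. One ring neighbour of C3 carries the side chain with the trifluoromethyl group and the carboxylic acid; the other carries the nitrogen that bears the allyl group and the urea carbonyl.

B: And the alkene?

A: C4 is its inner carbon, joined through a methylene group to that nitrogen. C7 is the terminal methylene carbon. C7-C3 forms, and C7-C4 becomes a single bond. In the product, the unpaired electron sits on C4.

A: What happens here is a closure of a six-membered ring by an aryl radical onto an allyl group.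

B: Then two questions are open. How far apart are C7 and C3 in the transition state, and how much has the alkene bond stretched there? What does that bond look like in the reactant?

A: The alkene appears with C7-C4 at 1.32 Å at the reactant end of the path. For the saddle point, the calculation shows C7-C3 of length 2.28 Å at the transition state, beside C7-C4 measuring 1.35 Å in the transition state. The new ring has C7-C3 measuring 1.52 Å at the path's end and C7-C4 measuring 1.50 Å at the end of the path.

B: How high does the barrier lie, and where does the step end?

A: For the energies, counting starts at the minimum at the start of the path, in gas-phase free energy (1 atm, 298 K, low modes treated after Grimme). The energies and structures were taken from OrbMol v2, which is a neural network potential. This step carries a barrier of 8.2 kcal/mol. Its balance is a -27.8 kcal/mol reaction energy between the two end minima. One starting conformer underlies the barrier. The potential approximates ωB97M-V with def2-TZVPD.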